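`Clc1cccc([C@@H:7]([C:6]#[CH:2])[O:3][CH:1]=[CH2:5])c1`

A: The ring of reacting atoms at the saddle point has six members, running C5, C1, O3, C7, C6, C2, and it closes through the new bond C5-C2. The reaction as drawn is `Clc1cccc([C@@H:7]([C:6]#[CH:2])[O:3][CH:1]=[CH2:5])c1>>Clc1cccc([CH:7]=[C:6]=[CH:2][CH2:5][CH:1]=[O:3])c1`.

B: Where do those six atoms sit in the reactant?

A: In `[CH:2]#[C:6][C@@H:7]([O:3][CH:1]=[CH2:5])c1cccc(Cl)c1`, C7 is a carbon with one hydrogen and three other partners: the chlorophenyl ring, the ether oxygen O3 and the alkyne carbon C6. C6 is triple-bonded to the terminal carbon C2. On the other side of O3 stands a vinyl group, with C1 on the oxygen and C5 as its methylene end.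

B: So the open chain ends in C5 and C2, with O3 and C7 in its middle. Which bonds must form or break?

A: C5-C2 forms and O3-C7 breaks.

B: What happens to the remaining bonds of that chain?

A: C1-O3 rises to a double bond, which gives the aldehyde at C1. C5-C1 drops to a single bond, leaving C5 as a methylene link between C1 and C2. C7-C6 rises to a double bond, and C6-C2 drops from a triple to a double bond. Those two changes leave C7, C6 and C2 as the allene of `O=CCC=C=Cc1cccc(Cl)c1`.

B: Does any hydrogen move?

A: Each carbon keeps its hydrogens as drawn: one each on C7, C2 and C1, two on C5, none on C6. The chlorophenyl ring stays on C7. The reactant carries a drawn configuration at C7, and the product as drawn carries no such mark.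

B: How high is the barrier to this rearrangement?

A: Energies are electronic, at B3LYP-D3(BJ)/def2-SVP; the barrier is counted from the minimum at the reactant end of the path; each number in a solvent rests on single points at the gas-phase geometries and is set against the gas phase; 0.5 kcal/mol or less counts as about the same.

B: The step has a barrier of 23.0 kcal/mol in the gas phase in the calculation.

A: For acetonitrile, the conductor-like model lowers the barrier by 0.7 kcal/mol; SMD lowers it by 0.9 kcal/mol.

B: For toluene, the conductor-like model lowers the barrier by 0.3 kcal/mol; SMD lowers it by 0.9 kcal/mol: the first counts as about the same as in the gas phase.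

A: In the conductor-like model the barrier comes out about the same in acetonitrile and in toluene: 0.4 kcal/mol apart.

B: The charges are IAO charges.

A: The labelled atoms are C1 and C5 of the vinyl group, the ether oxygen O3, C7 bearing the chlorophenyl ring, and C6 and C2 of the alkyne; at them C5-C2 forms, O3-C7 breaks, C1-O3 and C7-C6 rise to double bonds, C5-C1 drops to a single bond and C6-C2 drops from a triple to a double bond.

B: Signs aside, the labelled atoms bear about as much charge at the transition state as at the reactant end of the path.

A: In every 100 steps computed alike whose labelled atoms bear about as much charge, signs aside, at the transition state, acetonitrile in the conductor-like model lowers the barrier in 51, raises it in 16 and leaves it about the same in 33: this step belongs to the 51 with the lower barrier; in SMD acetonitrile lowers this step's barrier.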